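`FC(F)(F)/[CH:9]=[CH:5]/[CH:1]=[CH2:4].O=C[C:6](F)=[CH2:8]`

The chain of C9, C5, C1 and C4 carries a trifluoromethyl group on C9, and its other end, C4, is a methylene end with no substituent. In the second molecule, C6 bears both a fluorine atom and a formyl group, and C8, the other carbon of its double bond, is also a methylene end. The step as drawn is `FC(F)(F)/[CH:9]=[CH:5]/[CH:1]=[CH2:4].O=C[C:6](F)=[CH2:8]>>O=C[C@@:6]1(F)[C@H:9](C(F)(F)F)[CH:5]=[CH:1][CH2:4][CH2:8]1`. As drawn, from left to right, this step is a Diels-Alder reaction. The new bonds are C4-C8, which joins the two methylene ends, and C9-C6, which joins the carbon bearing the trifluoromethyl group to the carbon bearing fluorine and formyl. C1-C5 rises to a double bond, and C5-C9, C4-C1 and C8-C6 each drop to a single bond. The product holds a six-membered ring in which the two substituted carbons are neighbours. At the saddle point the reacting atoms form a ring of six atoms, in the exo arrangement with formyl as the reference group, and the carbonyl group on C6 is s-cis, its oxygen on the same side of its bond to C6 as the double bond C8-C6.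

How high is the barrier at this saddle point? From which starting point is it counted, and what happens to the number when the energy is evaluated at another level on the same geometries? Where does the step end in energy?

The setting, unless another is named: electronic energy, ωB97M-V/def2-TZVP//B3LYP-D3(BJ)/def2-SVP, the gas phase, with a barrier measured from the separated molecules. For this exo saddle point the calculation gives a 19.3 kcal/mol barrier at ωB97M-V/def2-TZVP//B3LYP-D3(BJ)/def2-SVP in the gas phase, in electronic energy, above the separated molecules. The two partners also form a complex at the reactant end of the path, and this minimum is a starting point of its own. The same saddle point then carries a 21.2 kcal/mol barrier at ωB97M-V/def2-TZVP//B3LYP-D3(BJ)/def2-SVP in the gas phase, in electronic energy, above the complex of the two partners. How far apart do the two zeros lie at the level of the geometries? Counted from the complex of the two partners the barrier in electronic energy at B3LYP-D3(BJ)/def2-SVP in the gas phase is 4.2 kcal/mol higher than counted from the separated molecules. One caution: in a basis of this size each partner borrows the other's basis functions once the two are close, which lowers the complex and the transition state by a few kcal/mol against the separated molecules (basis-set superposition).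

Next comes the level of theory. With the saddle point and the minima on both sides kept as optimised at B3LYP-D3(BJ)/def2-SVP, the barrier in electronic energy above the separated molecules in the gas phase comes to 11.0 kcal/mol at B3LYP-D3(BJ)/def2-SVP, 15.6 kcal/mol at B3LYP-D3(BJ)/def2-TZVP, 17.9 kcal/mol at ωB97X-D/6-311+G(d,p), 19.5 kcal/mol at ωB97X-D/def2-TZVP and 19.3 kcal/mol at ωB97M-V/def2-TZVP. Each entry can also be read as a shift from the value at the level of the geometries. Going from B3LYP-D3(BJ)/def2-SVP to B3LYP-D3(BJ)/def2-TZVP//B3LYP-D3(BJ)/def2-SVP, in electronic energy in the gas phase, raises the barrier, counted from the separated molecules, by 4.6 kcal/mol. In the second comparison, going from B3LYP-D3(BJ)/def2-SVP to ωB97X-D/6-311+G(d,p)//B3LYP-D3(BJ)/def2-SVP, in electronic energy in the gas phase, raises the barrier, counted from the separated molecules, by 6.9 kcal/mol. In the third comparison, going from B3LYP-D3(BJ)/def2-SVP to ωB97X-D/def2-TZVP//B3LYP-D3(BJ)/def2-SVP, in electronic energy in the gas phase, raises the barrier, counted from the separated molecules, by 8.5 kcal/mol.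

The path ends at the six-membered ring. The step has a reaction energy of -37.1 kcal/mol at B3LYP-D3(BJ)/def2-SVP in the gas phase, in electronic energy, between the minima at the two ends of the path. The calculation gives a reaction energy of -41.0 kcal/mol at ωB97M-V/def2-TZVP//B3LYP-D3(BJ)/def2-SVP in the gas phase, in electronic energy, between the minima at the two ends of the path.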